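`C/[N:9]=[N+:6](\C)[N-:2]C(=O)C(F)(F)F.C[C:8]#[C:3]C(F)F`

Both reactions start from the same alkyne, `CC#CC(F)F`, and from the same chain of three nitrogens, with a methyl group on N9 and another on N6. For the trifluoroacetyl member the reaction is drawn as `C/[N:9]=[N+:6](\C)[N-:2]C(=O)C(F)(F)F.C[C:8]#[C:3]C(F)F>>C[N:9]1[N:6](C)[N:2](C(=O)C(F)(F)F)[C:3](C(F)F)=[C:8]1C`. In both members N9-C8 forms and N2-C3 forms. The product is a five-membered ring.

One thing differs: the group on N2, trifluoroacetyl in one member and acetyl in the other. N2 is one of the atoms that gains a bond, and the change sits on that reacting atom itself.

What has to be known? Does the barrier move at all, and in which direction? Does the change reach only the bond at N2, or also the bond at the other end of the chain? Does the step end at the same energy?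

Before any barrier is quoted, the terms must be clear: here the level is ωB97M-V/def2-TZVP//B3LYP-D3(BJ)/def2-SVP in the gas phase, energies are told in electronic energy and a barrier is measured from the complex of the two partners, save where something else is named. For the barrier itself, going from the trifluoroacetyl member to the acetyl member lowers the barrier in electronic energy above the complex of the two partners at ωB97M-V/def2-TZVP//B3LYP-D3(BJ)/def2-SVP in the gas phase by 1.2 kcal/mol, from 18.4 kcal/mol to 17.2 kcal/mol.

Next come the structures at the saddle point, and charges there need a definition too: by bond order is meant the Wiberg bond order in the IAO basis, by charge the IAO charge, at B3LYP-D3(BJ)/def2-SVP. The bond to ask about now is N2-C3, at the atom that carries the changed group. Does its length move? In the calculation, the two members are about the same in the N2-C3 distance, the charge on N2, the charge on C8 and the charge on C3, all at the transition state.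

What of N9-C8, at the other end of the chain? Here the optimised structures differ: N9-C8 at the transition state of the trifluoroacetyl member, 2.16 Å, is shorter than that bond at the transition state of the acetyl member, 2.20 Å. The atom N9 needs the same check: the charge on N9 at the transition state of the acetyl member, -0.23 e, is more negative than that at the transition state of the trifluoroacetyl member, -0.20 e.

How do the two new bonds compare within each member? By length, N9-C8 at the transition state of the trifluoroacetyl member, 2.16 Å, and N2-C3, 2.15 Å, are about the same, while N2-C3 at the transition state of the acetyl member, 2.16 Å, is shorter than N9-C8, 2.20 Å. And how far has each bond come? At the transition state of the trifluoroacetyl member, N2-C3 and N9-C8 are about equally far along, and at the transition state of the acetyl member, N2-C3 and N9-C8 are about equally far along. Where on the path does the saddle point lie? The transition state is early in both members.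

Where does the step end? The reaction energy in electronic energy between the minima at the two ends of the path at ωB97M-V/def2-TZVP//B3LYP-D3(BJ)/def2-SVP in the gas phase for the trifluoroacetyl member, -50.8 kcal/mol, is higher than that for the acetyl member, -53.5 kcal/mol.

One check on the barrier remains. The calculation also has a barrier for the trifluoroacetyl member of 16.4 kcal/mol in electronic energy above the complex of the two partners at B3LYP-D3(BJ)/def2-SVP in the gas phase. Beside it stands a barrier for the acetyl member of 15.1 kcal/mol in electronic energy above the complex of the two partners at B3LYP-D3(BJ)/def2-SVP in the gas phase.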